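`Fc1c(F)c(F)c([C@H:2]2[CH2:7][C:4](c3ccccc3)=[N:9]2)c(F)c1F`

How does the ring opening of a four-membered cyclic imine to an open-chain azadiene respond when the group on C2 is a pentafluorophenyl group in one reaction and a trifluoromethoxy group in the other?

Both reactions share everything else. Each reactant holds a four-membered ring of three carbons and one nitrogen, with a phenyl group on the carbon of the ring's carbon-nitrogen double bond and a methylene group in the ring next to that carbon. The bonds that change are also shared: C7-C2 breaks, C7-C4 rises to a double bond, N9-C2 rises to a double bond, and C4-N9 drops to a single bond. The pentafluorophenyl member runs `Fc1c(F)c(F)c([C@H:2]2[CH2:7][C:4](c3ccccc3)=[N:9]2)c(F)c1F>>Fc1c(F)c(F)c(/[CH:2]=[N:9]/[C:4](c2ccccc2)=[CH2:7])c(F)c1F`, and the trifluoromethoxy member runs `FC(F)(F)O[C@H:2]1[CH2:7][C:4](c2ccccc2)=[N:9]1>>FC(F)(F)O/[CH:2]=[N:9]/[C:4](c1ccccc1)=[CH2:7]`.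

The one change sits directly on a reacting atom. C2 gives up its bond to C7, and its bond to N9 rises to a double bond. In the pentafluorophenyl member a carbon of the fluorinated ring is bonded to C2; in the trifluoromethoxy member an oxygen is bonded to C2, and that oxygen carries the trifluoromethyl carbon.

Three questions are open. How high is the barrier with each group? How far has C7-C2 gone at each transition state? Where does each reaction end relative to its reactant?

What follows is electronic energy at ωB97M-V/def2-TZVP on geometries from B3LYP-D3(BJ)/def2-SVP in the gas phase wherever nothing else is named, with each barrier counted from the reactant at its lowest located minimum. For the barrier, the calculation finds that from the trifluoromethoxy member to the pentafluorophenyl member the barrier in electronic energy above the reactant at its lowest located minimum at ωB97M-V/def2-TZVP//B3LYP-D3(BJ)/def2-SVP in the gas phase goes up by 3.6 kcal/mol, from 30.6 kcal/mol to 34.2 kcal/mol.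

Now the two transition states. C7-C2 is the breaking bond on the changed atom, and it is the one to look at here. The bond orders are of Wiberg's kind, in the IAO basis, at B3LYP-D3(BJ)/def2-SVP. On the progress of this bond, the share of its change in bond order that C7-C2 has made at the transition state of the trifluoromethoxy member, 47%, and that at the transition state of the pentafluorophenyl member, 46%, are about the same. As for where the transition state stands on the path, the transition state is central in both members.

Each step ends at its open chain, with C2 double-bonded to N9 and C7 a methylene end. In the calculation, the reaction energy in electronic energy between the separate, relaxed molecules of the two sides at ωB97M-V/def2-TZVP//B3LYP-D3(BJ)/def2-SVP in the gas phase for the trifluoromethoxy member, -1.8 kcal/mol, is lower than that for the pentafluorophenyl member, 1.0 kcal/mol.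

Last comes the pair of barriers from the method that gave the geometries, where the barrier in electronic energy above the reactant at its lowest located minimum at B3LYP-D3(BJ)/def2-SVP in the gas phase for the pentafluorophenyl member, 29.9 kcal/mol, is higher than that for the trifluoromethoxy member, 27.1 kcal/mol.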